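Student: Here is a step, `CC(C)(C)[C:4]#[N+:3][N-:9][CH:1]=[CH2:8]>>CC(C)(C)[C:4]1=[N:3][N:9]=[CH:1][CH2:8]1`. What changes between its two sides, and what does the calculation say about them?

Tutor: A tert-butyl group sits on C4, and C4 is triply bonded to N3, which carries a formal positive charge. Next to N3 stands N9, with a formal negative charge, and N9 holds the vinyl group: C1 bears one hydrogen, and C8 is the methylene end with two. The step drawn here, read from left to right, is a 1,5-electrocyclisation of an N-vinyl nitrile imine. The reactant is an open chain with C4 and C8 at the two ends of its reacting stretch. The product is a five-membered ring with two adjacent nitrogens, and it carries no formal charge. C4-C8 forms, and it is the one new bond on the product side. No atom leaves, and no pair of bonded atoms comes apart. C1-C8 drops to a single bond. N9-C1 rises to a double bond. C4-N3, drawn triple on the reactant side, is drawn double on the product side.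

For both reaction energies the reactant side's energy is taken off the product side's: a difference between the reactant and the product, each at its lowest located minimum; the geometries, the harmonic frequencies and the energies all come from one level, B3LYP-D3(BJ)/def2-SVP in the gas phase; throughout this class one molecule becomes another; 298.15 K, every species an ideal gas at 1 atm. For this step the calculation gives a reaction energy of -37.3 kcal/mol in electronic energy and of -34.4 kcal/mol in free energy: its correction is +2.9 kcal/mol. Zero-point energy and thermal enthalpy give +0.4 kcal/mol of the correction, the entropy term +2.5 kcal/mol. Over 14,077 computed steps of every class in which one molecule becomes another (up to 26 non-hydrogen atoms), the median of the corrections is 0.0 kcal/mol and four in five fall between -1.7 kcal/mol and +2.8 kcal/mol; so a step of no known class is estimated by its electronic reaction energy unchanged, with 2.8 kcal/mol as the margin. +3.5 kcal/mol is the median correction of 133 counted steps of this one class; four in five of them lie from +2.4 kcal/mol to +4.0 kcal/mol; this step lies inside that range. The reaction energy in free energy of a further step of this class is estimated by its electronic reaction energy plus 3.5 kcal/mol, the margin being 1.1 kcal/mol (how far that range reaches from its median); neither margin says how accurate a reaction energy is at this level: each measures the spread of the correction. This step by the coarser rule: -37.3 kcal/mol unchanged, against -34.4 kcal/mol from the calculation, a gap of 2.9 kcal/mol, outside that rule's margin of 2.8 kcal/mol. By the class's median, -37.3 kcal/mol plus 3.5 kcal/mol, the estimate for this step is -33.8 kcal/mol: a gap of 0.6 kcal/mol to the computed -34.4 kcal/mol, inside the class's margin of 1.1 kcal/mol; the nearer estimate is the class's. B3LYP-D3(BJ)/def2-SVP puts this step's electronic reaction energy too high: on the same geometries ωB97M-V/def2-TZVP gives -48.5 kcal/mol.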